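Start with what you can read off the drawing: `O=c1o[cH:9][c:4](F)[cH:6][cH:3]1.c1csc([C:8]#[CH:2])c1>>O=C1O[C@@H:9]2[C:4](F)=[CH:6][C@H:3]1[C:8](c1cccs1)=[CH:2]2`. On the pyrone ring, C3 sits next to the carbonyl carbon and C9 sits next to the ring oxygen. C4 carries the fluorine and stands next to C9, and C6 lies between C4 and C3. On the alkyne, C8 carries the thiophene ring and C2 carries a hydrogen. What must change? Two new bonds form, C3-C8 and C9-C2. In the ring, C6-C4 rises to a double bond, while C3-C6 and C4-C9 drop to single bonds. C8-C2 goes from a triple bond to a double bond.

As drawn, from left to right, this step is a Diels-Alder reaction of a 2-pyrone with an alkyne.

What would you expect from these structures alone? The forecaster reasoned that the carbonyl would draw density out of the ring. It reasoned that the strongest electrophilic character should gather at C9. It thought the fluorine on C4 would add to this. The thiophene should push nucleophilic character onto C2. The forecaster concluded that C9-C2 should therefore develop ahead of C3-C8. The forecaster expected a path in one stage through one saddle, with no intermediate. It expected the transition state to stand central on the path. The barrier should pay for making the pyrone act as a diene. An alkyne should also be a less reactive partner than an alkene. The forecaster judged that the thiophene and the fluorine would help only weakly.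

Now walk along the path with me. The level is B3LYP-D3(BJ)/def2-SVP in the gas phase and the energies are given in electronic energy, unless something else is named; a barrier is counted from the complex of the two partners. Bond orders are Wiberg bond orders in the IAO basis and charges are IAO charges.

Begin with the pairs C9 and C2, and C3 and C8. 2% into the stretch of the path in which the bonds change, the electronic energy at B3LYP-D3(BJ)/def2-SVP in the gas phase stands at 13.6 kcal/mol above the complex of the two partners; C3-C8 is 3.26 Å long (bond order 0.02), C9-C2 is 2.36 Å long (0.10).

Where does the transition state lie? The transition state comes at 22% of the stretch of the path in which the bonds change. The blind forecast that the transition state would be central does not hold: the two forming bonds have made 32% of their change in bond order at the transition state, on average: by that measure (under 40% early, over 60% late) it is early; where it lies on the way, in per cent of the stretch, is another measure.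

How high is the climb? You get a barrier of 32.1 kcal/mol in electronic energy above the complex of the two partners at ωB97M-V/def2-TZVP//B3LYP-D3(BJ)/def2-SVP in the gas phase. The path's own figure is a barrier of 23.9 kcal/mol in electronic energy above the complex of the two partners at B3LYP-D3(BJ)/def2-SVP in the gas phase. The blind forecast of 24.0 kcal/mol for the barrier in electronic energy above the complex of the two partners at B3LYP-D3(BJ)/def2-SVP in the gas phase came out 0.1 kcal/mol too high, which counts as a hit.

Do the two new bonds change together or one after the other? The blind forecast that C9-C2 would change before C3-C8 along the path holds: along the path C3-C8 lags behind C9-C2. C9-C2 reaches half of its change at 21% of the stretch of the path in which the bonds change, and C3-C8 reaches half of its change at 73% of that stretch.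

And what shape does the path take? The blind forecast that the path would run in one stage does not hold: the path runs in two stages through a single transition state, with no minimum between them.

Now look at C3-C8 and C9-C2 once more. 97% into the stretch of the path in which the bonds change, the electronic energy at B3LYP-D3(BJ)/def2-SVP in the gas phase stands at 12.5 kcal/mol below the complex of the two partners; C3-C8 is 1.67 Å long (bond order 0.86), C9-C2 is 1.53 Å long (0.98). The point at 97% of that stretch is not the path's end: its energy stands 18.7 kcal/mol above the minimum at the product end of the path. The calculation gives a -31.2 kcal/mol reaction energy in electronic energy between the minima at the two ends of the path at B3LYP-D3(BJ)/def2-SVP in the gas phase.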